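A: One reactant, `Cc1cnn(C)c1`, and three rearrangements within the same ring: which bonds does each one change, and how high does each saddle point stand?

B: Lay out the fork before any energy.

A: Channel 3 is a methyl shift, `C[n:11]1nc[c:8]([CH3:10])[cH:3]1>>C[N:11]1[N-]C=[C+:8][C@H:3]1[CH3:10]`. The methyl carbon C10 sits on C8 in the reactant and on the neighbouring ring carbon C3 in the product. C3-C10 forms, C8-C10 breaks. The product `C[C@@H]1[C+]=C[N-]N1C` is drawn with a positive carbon and a negative nitrogen.

B: And the two hydrogen shifts?

A: Channel 2, `Cc1cn(C)[n:9][cH:6]1>>Cc1[cH+]n(C)[nH:9][c-:6]1`, takes H6 from C6 to the adjacent ring nitrogen N9, the one that bears no methyl group. N9-H6 forms, C6-H6 breaks. Channel 1, `Cc1cn[n:11](C)[cH:3]1>>CC1=[C-:3][NH+:11](C)N=C1`, takes H3 from C3 to N11, the nitrogen that carries the methyl group. N11-H3 forms, C3-H3 breaks. In the product `CC1=[C-][NH+](C)N=C1` that nitrogen is drawn with four bonds and a positive charge, next to a negative carbon.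

B: So each time a group moves between neighbouring ring atoms. How far have the bonds come at each saddle point? And on what scale?

A: On the scale: the bond orders are of Wiberg's kind, in the IAO basis and the charges are IAO charges, at B3LYP-D3(BJ)/def2-SVP on the data set's geometries. For the methyl shift, the two forming and breaking bonds have made 61% of their change in bond order on average at the transition state of channel 3, and C3-C10 and C8-C10 are about equally far along at the transition state of channel 3.

B: Where does that place it?

A: By the computed bond orders, the transition state of channel 3 is late, with a synchronicity of 1.00 at the transition state of channel 3.

B: Now the hydrogen that goes to the methylated nitrogen.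

A: There the two forming and breaking bonds have made 57% of their change in bond order on average at the transition state of channel 1, and C3-H3 and N11-H3 are about equally far along at the transition state of channel 1. Besides, the transition state of channel 1 is central.

B: What does the migrating hydrogen carry, and what do its two partners carry?

A: The charge analysis has 0.28 e on H3 at the transition state of channel 1, -0.33 e on C3 and 0.03 e on N11.

B: And the other hydrogen shift?

A: For it, the two forming and breaking bonds have made 57% of their change in bond order on average at the transition state of channel 2, and the transition state of channel 2 is central. Its three reacting atoms show 0.28 e on H6 at the transition state of channel 2, -0.26 e on C6 and -0.24 e on N9.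

B: Then the heights. State the convention.

A: It is this: unless something else is named, an energy here is an electronic energy at ωB97X-D3/def2-TZVP in the gas phase, and a barrier is counted from the reactant as the data set optimised it. The energies at ωB97X-D3/def2-TZVP are those of the data set of Grambow, Pattanaik and Green; the set checked for each saddle point that the motion of the imaginary mode fits the bonds that change and reports no path followed down from any of them; bond orders, charges and any energy named at B3LYP-D3(BJ)/def2-SVP are ours, on the data set's geometries.

B: The three barriers?

A: The computed values are, in rising order of the barrier in electronic energy at ωB97X-D3/def2-TZVP in the gas phase (above the reactant as the data set optimised it): channel 2, 81.6 kcal/mol; channel 1, 88.1 kcal/mol; channel 3, 94.7 kcal/mol.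

B: And the product sides, all three drawn with separated charges?

A: For those, in rising order of the reaction energy in electronic energy at ωB97X-D3/def2-TZVP in the gas phase (between the two sides as the data set optimised them): channel 2, 49.7 kcal/mol; channel 1, 72.2 kcal/mol; channel 3, 76.7 kcal/mol.

B: What can be said of the outcome?

A: No winner is named among these channels: the data set holds further channels from this reactant that are not told here.

B: Then only the gap between the two hydrogen shifts.

A: Between those two, the barrier in electronic energy at ωB97X-D3/def2-TZVP in the gas phase (above the reactant as the data set optimised it) of channel 2 lies 6.5 kcal/mol below that of channel 1.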